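`C/[N:3]=[CH:4]/[CH:8]=[C:2](/C(F)(F)F)[O:9][C:6](C)=O>>C[N:3](/[CH:4]=[CH:8]\[C:2](C(F)(F)F)=[O:9])[C:6](C)=O`

`C/[N:3]=[CH:4]/[CH:8]=[C:2](/c1cccc(F)c1)[O:9][C:6](C)=O>>C[N:3](/[CH:4]=[CH:8]\[C:2](c1cccc(F)c1)=[O:9])[C:6](C)=O`

As drawn, from left to right, either reaction is a 1,5-shift of an acyl group from oxygen to nitrogen.

Both reactions run along the same five-atom chain of N3, C4, C8, C2 and O9, and both carry the same acetyl group, with C6 as its carbonyl carbon. In each reactant, N3 is an imine nitrogen: it bears a methyl group and is double-bonded to C4. A single bond joins C4 to C8, and C8 is double-bonded to C2. O9 stands on C2 and bears the acetyl group, so that end of the chain is an enol ester. In both reactions the new bond N3-C6 forms and O9-C6 breaks. Along the chain, C4-C8 rises to a double bond and C2-O9 rises to a double bond, while N3-C4 drops to a single bond and C8-C2 drops to a single bond. The one group that is changed stands on C2. In the trifluoromethyl member it is a carbon bearing three fluorine atoms; in the 3-fluorophenyl member it is a benzene ring, joined to C2 through a ring carbon, with fluorine meta to that carbon. As drawn, C2 neither gains nor loses a bond to any atom, and it is the direct neighbour of O9, which loses its bond to C6. Each product is an amide at N3, which bears the methyl group, the acetyl group and C4. The carbonyl at C2 is a ketone, and the changed group remains on C2.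

Two barriers that lie 1.0 kcal/mol or less apart count as too close to call; the barriers are given at B3LYP-D3(BJ)/def2-SVP, in the gas phase, all of them; both kinds of energy rest on the geometries computed at B3LYP-D3(BJ)/def2-SVP, and the harmonic frequencies are computed there too; a barrier means, for both members, the height above the reactant at its lowest located minimum; the free energies are for 298.15 K, each molecule taken as an ideal gas at 1 atm.

In electronic energy, the trifluoromethyl member has a barrier of 9.0 kcal/mol and the 3-fluorophenyl member one of 7.5 kcal/mol; the 3-fluorophenyl member's is the lower by 1.5 kcal/mol.

The trifluoromethyl member's barrier stands at 10.3 kcal/mol and the 3-fluorophenyl member's at 10.0 kcal/mol in free energy: 0.3 kcal/mol apart, and so too close to call.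

The trifluoromethyl member's barrier moves by +1.3 kcal/mol from electronic energy to free energy, the 3-fluorophenyl member's by +2.5 kcal/mol; with its sign, as the 3-fluorophenyl member's barrier less the trifluoromethyl member's, the gap reads -1.5 kcal/mol and then -0.3 kcal/mol: a move of 1.2 kcal/mol.

Over 171 counted pairs, made of 150 reactions of this class, the same change of the kind of energy moves a barrier by 2.2 kcal/mol in the median and a pair's gap by 0.4 kcal/mol, sizes without sign; eight of ten gaps move by 1.0 kcal/mol or less; 104 of the pairs have a gap that is called in electronic energy: in free energy the order is kept in 93 of these, turned round in none and too close to call in 11; the count takes in this pair too.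

If a further pair of this class is in question, the gap in free energy is usually found within 1.0 kcal/mol of the gap in electronic energy; the barriers themselves move at least twice as far: 2.2 kcal/mol in the median against 0.4 kcal/mol; the 1.0 kcal/mol comes from the spread of the gaps' moves and says nothing of the error of the harmonic treatment.

This pair's own move of the gap, 1.2 kcal/mol, lies beyond the 1.0 kcal/mol that covers eight cases of ten; the order of the two is called in electronic energy and too close to call in free energy.

How often such an estimate holds was counted on some computed cases of the class; for further cases it may hold less often.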